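How far along its path does the saddle point of the step `CC(C)/[CH:8]=[S+:4]/[O-:9].FC(F)[C:3]#[CH:1]>>CC(C)[C@H:8]1[S:4][O:9][CH:1]=[C:3]1C(F)F` lie, how does that go with the reaction energy, and does this step go with its class?

The ring of atoms in which the bonds change runs C8, S4, O9, C1, C3 and back to C8: five atoms at the saddle point. As drawn, from left to right, this step is a 1,3-dipolar cycloaddition of a sulfine (a thiocarbonyl oxide) to an alkyne. The sulfine is `CC(C)/C=[S+]/[O-]`, the alkyne is `C#CC(F)F`, and the product is `CC(C)[C@H]1SOC=C1C(F)F`.

Three of the reacting atoms come from the sulfine, as the chain C8, S4, O9. C8 is doubly bonded to S4, and S4 also carries O9. As drawn, S4 bears a formal positive charge and O9 a formal negative charge, and the sulfine as a whole is neutral. The other two reacting atoms, C1 and C3, come from the alkyne, where they share a triple bond.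

The groups on these atoms are few. C8 carries one hydrogen and an isopropyl group. C3 carries a difluoromethyl group, whose carbon holds two fluorine atoms and one hydrogen. C1 carries a hydrogen and nothing else, as the terminal carbon of the alkyne. S4 and O9 carry no group at all.

The ends of the chain meet the ends of the triple bond in one particular way. C8 joins C3, the alkyne carbon with the difluoromethyl group, and this new bond is C8-C3. O9 joins C1, the alkyne carbon with the hydrogen, and this new bond is O9-C1. Two bonds form, and with them the ring closes. C8-S4 drops to a single bond. C3-C1 drops to a double bond.

In the product as drawn, the formal charges on S4 and O9 are gone. C8 is now a stereocentre, bonded to S4, C3, the hydrogen and the isopropyl group. C3 and C1 are the two alkene carbons of the ring, and C1 is bonded to O9. The isopropyl group and the difluoromethyl group end up on the neighbouring ring atoms C8 and C3, and both groups come through the step unchanged as drawn.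

How far a bond has come means the share that it has made of its change in Wiberg bond order between the path's two ends; energies are electronic, at B3LYP-D3(BJ)/def2-SVP, in the gas phase, counted from the complex of the two partners. This step's barrier is 15.9 kcal/mol and its reaction energy -63.5 kcal/mol. The saddle point in numbers: C8-C3 2.34 Å (bond order 0.29) and O9-C1 2.04 Å (bond order 0.35). At the saddle point the two forming bonds have come 29% of their way on the mean; its class, 405 steps computed alike, has a median of 30%, with eight of ten from 28% to 31%: this step lies at the lower edge of that span, within a point of its end. Up to a reaction energy of -57.5 kcal/mol, their median, these steps make up the more downhill half, with saddle points at a median of 29%; the other half at 30%: within a point of each other: in this class the two halves do not part; this step is of the more downhill half. Its class beside two others computed alike, in the order of their median reaction energies; each gives that median and the median of how far the bonds have come at the saddle points: this step's own class, 405 steps: -57.5 kcal/mol, 30%; 120 steps of the kind a propargyl Claisen-type [3,3]-sigmatropic rearrangement to an allene: -24.9 kcal/mol, 38%; 632 steps of the kind an electrocyclic ring opening of a cyclobutenone to a vinylketene: -1.5 kcal/mol, 59%. A next step of this step's class has 2 points to allow for around the class's median: eight of ten or more of its steps keep within that. A basis as small as def2-SVP describes oxidised sulfur poorly. On the same geometries the more reliable ωB97M-V/def2-TZVP gives this step a barrier of 23.5 kcal/mol and a reaction energy of -53.3 kcal/mol. At ωB97M-V/def2-TZVP the median reaction energy for this step's class would be about -50 kcal/mol in place of -57.5 kcal/mol.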